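Question: for the step `c1(nc(nc2n(cnc21)C(C)C)N[C@H](CC)[C@@H:6]([CH3:2])[O:9][C:7](=[O:3])C)NCc1cc(ccc1O)Cl>>c1cc(cc(c1O)CNc1nc(nc2c1ncn2C(C)C)N[C@@H]([CH:6]=[CH2:2])CC)Cl.[OH:3][C:7](C)=[O:9]`, which bonds change, what does the transition state look like, and how large is the barrier?

In the reactant, C6 carries the acetate oxygen O9, one hydrogen and the methyl carbon C2. Its fourth neighbour is a carbon that bears an ethyl group and an amino nitrogen attached to the fused ring system. C2 carries three hydrogens, one of them H2. O9 is bonded to C7, and C7 carries a methyl group and the carbonyl oxygen O3.

The reaction is a loss of acetic acid from an acetate.

One bond forms, O3-H2, and two bonds break, C6-O9 and C2-H2. H2 moves from C2 to O3, the carbonyl oxygen of the reactant, and O9 becomes the carbonyl oxygen of the acid. C7-O3 becomes single, O9-C7 turns into a double bond, and C6-C2 rises to a double bond.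

Three questions are open. How long are the reacting bonds at the transition state? How far has each bond changed there? What is the barrier?

For the two bonds that break, the reference values are a C6-O9 distance of 1.45 Å at the reactant end of the path and a C2-H2 distance of 1.09 Å at the reactant end of the path. For the bond that forms, the reference value is an O3-H2 distance of 0.98 Å at the path's product end. The computed saddle point shows an O3-H2 length of 1.30 Å and C6-O9 at 2.01 Å and C2-H2 at 1.32 Å in the transition structure.

Here, bond orders are Wiberg values, taken from GFN2-xTB. The three bonds that form or break carry O3-H2 with a bond order of 0.36 at the transition state, C6-O9 with a bond order of 0.30 and C2-H2 with a bond order of 0.45. Around the acetate carbon C7 and between C6 and C2, the computation returns C7-O3 with a bond order of 1.41, O9-C7 with a bond order of 1.49 and C6-C2 with a bond order of 1.41.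

The energies come next. Behind both energies and geometries stands OrbMol v2, a neural network potential. The potential approximates ωB97M-V/def2-TZVPD. Electronic energies were corrected by a small network trained on related steps at the potential's target DFT level. Counting starts at the minimum at the start of the path, in gas-phase electronic energy. The calculation assigns this step a 48.9 kcal/mol barrier. The path started from a single starting conformer.

And what is the energy of the products? For the alkene and acetic acid, the computation returns a reaction energy that comes to 9.6 kcal/mol from start to end of the path, where the products stay together as one complex. Zero-point energy is left out of the electronic energies, while a hydrogen moves in this step.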